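Let us begin with what all four paths share: the same two molecules on the board, the dipole `CC/[CH:8]=[N+:2](/C)[O-:6]` and the alkene `CS(=O)(=O)/[CH:9]=[CH:3]/C`. In the dipole, C8 is double-bonded to N2 and bears an ethyl group. N2 carries a methyl group and a formal positive charge, and O6 carries a formal negative charge. In the alkene, C9 bears the methylsulfonyl group and C3 bears a methyl group. On every path, C8 and O6 each take one alkene carbon, C8-N2 drops to a single bond and C9-C3 drops to a single bond. Every product is a five-membered ring with N2 and O6 as neighbours.

Now the fork. In one pairing, C8-C9 and O6-C3 form, as drawn in `CC/[CH:8]=[N+:2](/C)[O-:6].CS(=O)(=O)/[CH:9]=[CH:3]/C>>CC[C@@H:8]1[N:2](C)[O:6][C@@H:3](C)[C@@H:9]1S(C)(=O)=O`, and the methylsulfonyl-bearing carbon ends up bonded to carbon. Going round that ring from O6, we meet C3, C9, C8 and N2. Let us call this the carbon pairing. In the other, C8-C3 and O6-C9 form, as drawn in `CC/[CH:8]=[N+:2](/C)[O-:6].CS(=O)(=O)/[CH:9]=[CH:3]/C>>CC[C@H:8]1[N:2](C)[O:6][C@@H:9](S(C)(=O)=O)[C@@H:3]1C`, and the methylsulfonyl-bearing carbon ends up bonded to oxygen. Going round from O6 this time, we meet C9, C3, C8 and N2. We will call this the oxygen pairing.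

Each pairing comes in an exo and an endo form, and the two drawn products of a pairing differ at C8. For the carbon pairing we have `CC[C@@H:8]1[N:2](C)[O:6][C@@H:3](C)[C@@H:9]1S(C)(=O)=O` from the exo form and `CC[C@H:8]1[N:2](C)[O:6][C@@H:3](C)[C@@H:9]1S(C)(=O)=O` from the endo form. For the oxygen pairing we have `CC[C@H:8]1[N:2](C)[O:6][C@@H:9](S(C)(=O)=O)[C@@H:3]1C` from the exo form and `CC[C@@H:8]1[N:2](C)[O:6][C@@H:9](S(C)(=O)=O)[C@@H:3]1C` from the endo form.

That leaves us three questions. How far have the two new bonds come at each saddle point? How high is each barrier? And what do the four transition states and products show when we set them side by side?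

One convention for the board: the bond orders are of Wiberg's kind, in the IAO basis, at B3LYP-D3(BJ)/def2-SVP. We start with the exo form of the carbon pairing, where the calculation finds lengths of 2.28 Å for C8-C9 and 1.98 Å for O6-C3 at the transition state of the exo methylsulfonyl-bearing carbon at carbon path, and the two forming bonds have made 41% of their change in bond order on average. Now the exo form of the oxygen pairing: the optimised structure has lengths of 2.09 Å for C8-C3 and 2.13 Å for O6-C9 at the transition state of the exo methylsulfonyl-bearing carbon at oxygen path, and the two forming bonds have made 41% of their change in bond order on average. The endo form of the oxygen pairing comes next, with lengths of 2.10 Å for C8-C3 and 2.13 Å for O6-C9 at the transition state of the endo methylsulfonyl-bearing carbon at oxygen path, and the two forming bonds have made 41% of their change in bond order on average. For the endo form of the carbon pairing we write down lengths of 2.22 Å for C8-C9 and 1.96 Å for O6-C3 at the transition state of the endo methylsulfonyl-bearing carbon at carbon path, and the two forming bonds have made 41% of their change in bond order on average.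

Now we turn to energies: unless something else is named, an energy here is an electronic energy at ωB97M-V/def2-TZVP on geometries from B3LYP-D3(BJ)/def2-SVP in the gas phase and a barrier is counted from the separated molecules. The exo form of the carbon pairing has a barrier of 10.1 kcal/mol in electronic energy above the separated molecules at ωB97M-V/def2-TZVP//B3LYP-D3(BJ)/def2-SVP in the gas phase on the exo methylsulfonyl-bearing carbon at carbon path. Next on the board comes a barrier of 11.9 kcal/mol in electronic energy above the separated molecules at ωB97M-V/def2-TZVP//B3LYP-D3(BJ)/def2-SVP in the gas phase on the exo methylsulfonyl-bearing carbon at oxygen path. Then we have a barrier of 12.9 kcal/mol in electronic energy above the separated molecules at ωB97M-V/def2-TZVP//B3LYP-D3(BJ)/def2-SVP in the gas phase on the endo methylsulfonyl-bearing carbon at oxygen path. The endo form of the carbon pairing has a barrier of 4.5 kcal/mol in electronic energy above the separated molecules at ωB97M-V/def2-TZVP//B3LYP-D3(BJ)/def2-SVP in the gas phase on the endo methylsulfonyl-bearing carbon at carbon path.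

Let us put the two forms of the carbon pairing side by side. Going from the exo methylsulfonyl-bearing carbon at carbon path to the endo methylsulfonyl-bearing carbon at carbon path lowers the barrier in electronic energy above the separated molecules at ωB97M-V/def2-TZVP//B3LYP-D3(BJ)/def2-SVP in the gas phase by 5.6 kcal/mol, from 10.1 kcal/mol to 4.5 kcal/mol. In the calculation, the endo methylsulfonyl-bearing carbon at carbon path is favoured over the exo methylsulfonyl-bearing carbon at carbon path, of the paths computed. Between the two exo forms, the barrier in electronic energy above the separated molecules at ωB97M-V/def2-TZVP//B3LYP-D3(BJ)/def2-SVP in the gas phase on the exo methylsulfonyl-bearing carbon at carbon path, 10.1 kcal/mol, is lower than that on the exo methylsulfonyl-bearing carbon at oxygen path, 11.9 kcal/mol. Across all four, the series shows a range of 8.4 kcal/mol between the lowest and the highest value of the barrier in electronic energy above the separated molecules at ωB97M-V/def2-TZVP//B3LYP-D3(BJ)/def2-SVP in the gas phase in the series.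

Now the reaction energies. In rising order of the reaction energy in electronic energy between the separate, relaxed molecules of the two sides at ωB97M-V/def2-TZVP//B3LYP-D3(BJ)/def2-SVP in the gas phase: the endo methylsulfonyl-bearing carbon at carbon path, -36.1 kcal/mol; the endo methylsulfonyl-bearing carbon at oxygen path, -33.7 kcal/mol, and the exo methylsulfonyl-bearing carbon at oxygen path, -32.9 kcal/mol, about the same; the exo methylsulfonyl-bearing carbon at carbon path, -31.5 kcal/mol. Does the reaction energy go along with the barrier here?

Among the four paths, in three of the five pairs that differ in both, the lower barrier in electronic energy above the separated molecules at ωB97M-V/def2-TZVP//B3LYP-D3(BJ)/def2-SVP in the gas phase goes with the lower reaction energy between the separate, relaxed molecules of the two sides, in the other two with the higher: the two do not go one way together.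

Back at the saddle points, the transition state is central in all four paths. How evenly do the two new bonds form on each path? For the two exo forms, the calculation has a synchronicity of 0.88 at the transition state of the exo methylsulfonyl-bearing carbon at carbon path and a synchronicity of 0.86 at the transition state of the exo methylsulfonyl-bearing carbon at oxygen path. For the two endo forms, we add a synchronicity of 0.86 at the transition state of the endo methylsulfonyl-bearing carbon at oxygen path and a synchronicity of 0.91 at the transition state of the endo methylsulfonyl-bearing carbon at carbon path.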